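Let's put the step on the board: `C[CH2:6][OH:9].Cc1ccc(C[CH:5]=[O:1])cc1>>C[CH:6]=[O:9].Cc1ccc(C[CH2:5][OH:1])cc1`.

On the left stand two separate molecules. C6 carries a methyl group, the hydroxyl oxygen O9, the hydrogen H6 and one further hydrogen. C5 is a carbonyl carbon: it has a double bond to O1, one hydrogen and a methylene group, and that methylene leads on to a benzene ring with a methyl group opposite it. The ring and its methyl group are drawn alike on both sides of the arrow.

Now we read across the arrow. H6-C6 breaks and H6-C5 forms. O9-H9 breaks and H9-O1 forms. That makes two bonds formed and two broken, all in this one step. C6-O9 rises to a double bond, and C5-O1 drops to a single bond. As drawn, from left to right, this step is an uncatalysed transfer of two hydrogens from an alcohol to a carbonyl group.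

Two questions go on the board. How high is the barrier of this step at each level we have? And how far does each change of level shift that number, and in which direction?

We work from one set of structures. The saddle point and the minima on both sides were optimised at B3LYP-D3(BJ)/def2-SVP in gas phase, and every other level here is a single point on those geometries. Before any number, one convention: unless something else is named, an energy here is an electronic energy at B3LYP-D3(BJ)/def2-SVP in the gas phase and a barrier is counted from the separated molecules.

We take the shifts before the barriers themselves, and we begin with the dispersion term. At B3LYP-D3(BJ)/def2-SVP, in electronic energy, the D3(BJ) dispersion term lowers the barrier, counted from the separated molecules, by 5.1 kcal/mol. Next we exchange one basis set for another: in electronic energy in the gas phase, the change from B3LYP-D3(BJ)/def2-SVP to B3LYP-D3(BJ)/6-31G(d)//B3LYP-D3(BJ)/def2-SVP raises the barrier, counted from the separated molecules, by 3.1 kcal/mol. Then we turn to the level that carries the other functional on that second basis set: in electronic energy in the gas phase, the change from B3LYP-D3(BJ)/def2-SVP to M06-2X/6-31G(d)//B3LYP-D3(BJ)/def2-SVP raises the barrier, counted from the separated molecules, by 6.2 kcal/mol.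

Now the barriers, with the levels in the same order. Keeping the structures of the saddle point and of the minima on both sides as B3LYP-D3(BJ)/def2-SVP gave them, the barrier in electronic energy above the separated molecules in the gas phase is 18.3 kcal/mol at B3LYP-D3(BJ)/def2-SVP, 23.4 kcal/mol at B3LYP/def2-SVP, 21.4 kcal/mol at B3LYP-D3(BJ)/6-31G(d) and 24.5 kcal/mol at M06-2X/6-31G(d).

One question is left on the board: what separates the two sides of the arrow, once each molecule stands alone and relaxed? For the step as drawn, the calculation has a reaction energy that comes to -0.6 kcal/mol in electronic energy between the separate, relaxed molecules of the two sides at B3LYP-D3(BJ)/def2-SVP in the gas phase. Beside that entry we write a reaction energy that comes to -0.3 kcal/mol in electronic energy between the separate, relaxed molecules of the two sides at B3LYP/def2-SVP//B3LYP-D3(BJ)/def2-SVP in the gas phase. The next line on the board carries a reaction energy that comes to 0.0 kcal/mol in electronic energy between the separate, relaxed molecules of the two sides at B3LYP-D3(BJ)/6-31G(d)//B3LYP-D3(BJ)/def2-SVP in the gas phase. We close the row with a reaction energy that comes to -0.1 kcal/mol in electronic energy between the separate, relaxed molecules of the two sides at M06-2X/6-31G(d)//B3LYP-D3(BJ)/def2-SVP in the gas phase.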